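Both reactions start from one azide, `CS(=O)(=O)[N:8]=[N+:1]=[N-:3]`, whose sulfonyl group sits on N8, an atom that gains a bond. One case is drawn as `CS(=O)(=O)[N:8]=[N+:1]=[N-:3].Brc1ccc([C:5]#[CH:4])cc1>>CS(=O)(=O)[n:8]1[n:1][n:3][cH:4][c:5]1-c1ccc(Br)cc1`, and the other as `CS(=O)(=O)[N:8]=[N+:1]=[N-:3].FC(F)[C:5]#[CH:4]>>CS(=O)(=O)[n:8]1[n:1][n:3][cH:4][c:5]1C(F)F`. Each alkyne carries a hydrogen on C4 and the varied group on C5. That group is 4-bromophenyl in one member and difluoromethyl in the other, and it stands directly on a reacting atom. Nothing else in the two drawings differs. Two bonds form, N8-C5 and N3-C4. The drawn product in each case has a five-membered ring, with the sulfonyl group on one ring nitrogen and the varied group on the neighbouring carbon.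

From the structures the forecaster reasoned that the sulfonyl group would make the azide strongly electron-poor and that the alkyne would act as the electron donor. A 4-bromophenyl ring should raise the donor orbital of the alkyne and should delocalize the positive character expected at C5. The difluoromethyl group should lower that orbital through its two fluorines and should offer no such help. The forecaster concluded that the 4-bromophenyl member would have the lower barrier, and it guessed a value for the gap.

Unless something else is named, barriers are counted from the separated molecules and given in electronic energy, in the gas phase, at ωB97M-V/def2-TZVP//B3LYP-D3(BJ)/def2-SVP. The blind forecast that the 4-bromophenyl member would have the lower barrier does not hold: the barrier in electronic energy above the separated molecules at ωB97M-V/def2-TZVP//B3LYP-D3(BJ)/def2-SVP in the gas phase for the difluoromethyl member, 17.5 kcal/mol, is lower than that for the 4-bromophenyl member, 20.3 kcal/mol. On the size of the gap, the blind forecast of 2.0 kcal/mol for the gap by which the 4-bromophenyl member would lie below the other, both barriers taken in electronic energy above the separated molecules at ωB97M-V/def2-TZVP//B3LYP-D3(BJ)/def2-SVP in the gas phase, came out 4.8 kcal/mol too large. The barrier in electronic energy above the separated molecules at ωB97M-V/def2-TZVP//B3LYP-D3(BJ)/def2-SVP in the gas phase of the 4-bromophenyl member lies 2.8 kcal/mol above that of the difluoromethyl member.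

The discussion now turns to the transition states, taken one reacting atom at a time. The charges are IAO charges and the bond orders are of Wiberg's kind, in the IAO basis, at B3LYP-D3(BJ)/def2-SVP. The transition state is early in both members. The place to begin is the atom that carries the varied group, and there the charge on C5 at the transition state of the 4-bromophenyl member, 0.02 e, is more positive than that at the transition state of the difluoromethyl member, -0.02 e. At the other end of N8-C5, the calculation has N8 with a charge of -0.48 e at the transition state of the 4-bromophenyl member and N8 with a charge of -0.46 e at the transition state of the difluoromethyl member.

Next come the two forming bonds as a pair. In the difluoromethyl member, N3-C4 and N8-C5 are about equally far along at the transition state of the difluoromethyl member. Across the two members, the synchronicity at the transition state of the 4-bromophenyl member, 0.77, is smaller than that at the transition state of the difluoromethyl member, 0.94. The two members are about the same in the mean share of their change in bond order that the two forming bonds have made, the charge on N3 and the charge on C4, all at the transition state.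

What remains is where the step ends. In the calculation, the reaction energy in electronic energy between the separate, relaxed molecules of the two sides at ωB97M-V/def2-TZVP//B3LYP-D3(BJ)/def2-SVP in the gas phase for the 4-bromophenyl member, -63.4 kcal/mol, is higher than that for the difluoromethyl member, -67.4 kcal/mol. Finally, the barrier in electronic energy above the separated molecules at B3LYP-D3(BJ)/def2-SVP in the gas phase for the 4-bromophenyl member, 12.3 kcal/mol, is higher than that for the difluoromethyl member, 9.6 kcal/mol.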